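I start with the bonds that change. Here is the step: `Brc1ccc([C@H]2O[C@@H]2[C:5](c2ccc3c(c2)CCCC3)=[O:3])cc1.[MnH:8]<-1<-2(<-[C-]#[O+])(<-[NH:4](CC[P:7]1(C)C)CC[P:2]2(C)C)<-[C-]#[O+]>>[Mn+:8]<-1<-2(<-[C-]#[O+])(<-[P:7](C)(CC[NH:4]1CC[P:2]2(C)C)C)<-[C-]#[O+].Brc1ccc([C@H]2O[C@@H]2[C@H:5](c2ccc3c(c2)CCCC3)[O-:3])cc1`. As the drawing has it, C5-H8 forms, and Mn8-H8 breaks. The step is the shift of a hydride from a pincer complex of manganese to a carbonyl group, as far as the ion pair. Next I read the metal. At the start Mn8 bears two carbon monoxide ligands and an amine pincer with two dimethylphosphino arms. Mn8 also carries the hydride H8, and the amine nitrogen N4 carries the proton H4. Then I read the other partner. C5 holds the carbonyl oxygen O3, a fused aryl group and an epoxide ring. The second carbon of the epoxide bears a bromophenyl group. The two drawn molecules lie together as a single complex at the start. The source of coordinates and energies is a neural network potential named OrbMol v2. The complex was computed as a singlet throughout.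

The forecaster saw the structures, the type of step, the method and a remark on the start, but no number. The forecaster judged H8 a good hydride donor, with the donating phosphine arms and the neutral amine pushing density onto the metal and only the carbon monoxide ligands pulling it back. It reasoned that the epoxide activated C5 somewhat, that the fused aryl group offset this a little, and that the small methyl groups on phosphorus left an open approach. It gave H4 the main role and expected O3 to lean towards that proton as negative charge built up, in a concerted outer-sphere move without full proton transfer. It judged charge separation in the gas phase to be the penalty, with a cationic metal fragment and an open coordination site facing an alkoxide. It reasoned that the attraction between the charges and the hydrogen bond held the pair together, and it expected a moderately uphill step. It then judged that an endothermic step meant a fairly late saddle point, lying above the end by a modest margin, with Mn8-H8 stretched and C5-H8 still long.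

Now I turn to the transition state. Where does H8 stand there? C5-H8 measures 1.66 Å at the transition state. The guess for C5-H8 at the saddle, 1.55 Å, ended up 0.11 Å too short. Mn8-H8 is 1.72 Å at the saddle point. For Mn8-H8 at the saddle the forecast stood at 1.76 Å, 0.04 Å too long. What path does the hydride take between metal and carbon? The angle Mn8-H8-C5 measures 150° in the transition state. What is the carbonyl oxygen doing meanwhile? At the saddle point O3···H4 stands at 1.77 Å. N4-H4 comes to 1.03 Å at the saddle point. At the saddle point O3-C5 comes to 1.25 Å. I check the pincer as well. Mn8-N4 is 2.14 Å at the transition state. At the saddle point Mn8-P2 comes to 2.27 Å. At the saddle point Mn8-P7 comes to 2.25 Å. No bond lengths are given for the start and the end, as too few were checked.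

I follow the hydride to the far side of the step. At the end H8 still bridges to Mn8, a contact that is not drawn. H4 stays on N4, and at the end it holds O3 in an ion pair, and its own move was not followed.

Now I need the energies. OrbMol v2 was fitted to ωB97M-V/def2-TZVPD, and a small network trained at this level on similar steps corrected the electronic energies. I set my scale. Counting starts at the starting form, with gas-phase electronic energy. The step asks for a climb of 4.8 kcal/mol to the saddle point. A single conformer and arrangement of the partners was followed, and a lower one may exist. The end lies 1.6 kcal/mol below the start. That leaves 6.4 kcal/mol for the reverse step. Zero-point energy is not part of the electronic energies, while a hydrogen moves in this step. I put the forecast beside these energies. For the barrier the forecast came to 15.0 kcal/mol, 10.2 kcal/mol too high. The guess of 9.0 kcal/mol for end minus start lay 10.6 kcal/mol too high. The earlier and later steps of the cycle were left out.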